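What barrier and what reaction energy does each level of theory give for the step `O=[C:7]=[CH:5]/[CH:6]=[CH:3]\[CH:1]=[CH:8]\OC(F)(F)F>>O=[C:7]1[CH:5]=[CH:6][CH:3]=[CH:1][C@H:8]1OC(F)(F)F`?

C7-C8 is the one bond that forms, and no bond breaks. C5-C6 rises to a double bond, and C3-C1 rises to a double bond. C7-C5 drops to a single bond, C6-C3 drops to a single bond, and C1-C8 drops to a single bond. The ring of the product holds six atoms, C7, C5, C6, C3, C1 and C8; C7 keeps its oxygen as a ketone, and C8 carries a hydrogen and the trifluoromethoxy group. The step drawn here, read from left to right, is a six-electron ring closure of a dienylketene to a cyclohexa-2,4-dienone.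

The saddle point and the minima on both sides were optimised at B3LYP-D3(BJ)/def2-SVP, and every other level is a single point on those structures. How high is the barrier there, what reaction energy comes with it, and how far do the numbers differ from one level to another? What follows is electronic energy at B3LYP-D3(BJ)/def2-SVP in the gas phase wherever nothing else is named, with each barrier counted from the minimum at the reactant end of the path.

For the ring closure the calculation gives a barrier in electronic energy above the minimum at the reactant end of the path at B3LYP-D3(BJ)/def2-SVP in the gas phase that comes to 7.3 kcal/mol. The two ends of the path come with a -23.4 kcal/mol reaction energy in electronic energy between the minima at the two ends of the path at B3LYP-D3(BJ)/def2-SVP in the gas phase.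

The first single point keeps the functional of the optimisation and swaps the basis set, and there the step has a barrier in electronic energy above the minimum at the reactant end of the path at B3LYP-D3(BJ)/6-31G(d)//B3LYP-D3(BJ)/def2-SVP in the gas phase that comes to 6.8 kcal/mol. The same pair of minima gives a -24.7 kcal/mol reaction energy in electronic energy between the minima at the two ends of the path at B3LYP-D3(BJ)/6-31G(d)//B3LYP-D3(BJ)/def2-SVP in the gas phase. As for the shift, going from B3LYP-D3(BJ)/def2-SVP to B3LYP-D3(BJ)/6-31G(d)//B3LYP-D3(BJ)/def2-SVP, in electronic energy in the gas phase, moves the barrier, counted from the minimum at the reactant end of the path, by 0.5 kcal/mol, which counts as about the same.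

A third basis set on that functional brings a barrier in electronic energy above the minimum at the reactant end of the path at B3LYP-D3(BJ)/def2-TZVP//B3LYP-D3(BJ)/def2-SVP in the gas phase that comes to 8.8 kcal/mol. Its counterpart for the whole step is a -20.4 kcal/mol reaction energy in electronic energy between the minima at the two ends of the path at B3LYP-D3(BJ)/def2-TZVP//B3LYP-D3(BJ)/def2-SVP in the gas phase. Here going from B3LYP-D3(BJ)/def2-SVP to B3LYP-D3(BJ)/def2-TZVP//B3LYP-D3(BJ)/def2-SVP, in electronic energy in the gas phase, raises the barrier, counted from the minimum at the reactant end of the path, by 1.5 kcal/mol.

The next pair of single points changes the functional. The first of the pair assigns the step a barrier in electronic energy above the minimum at the reactant end of the path at M06-2X/6-31G(d)//B3LYP-D3(BJ)/def2-SVP in the gas phase that comes to 10.1 kcal/mol. For the two minima it gives a -25.6 kcal/mol reaction energy in electronic energy between the minima at the two ends of the path at M06-2X/6-31G(d)//B3LYP-D3(BJ)/def2-SVP in the gas phase. On the shift, going from B3LYP-D3(BJ)/def2-SVP to M06-2X/6-31G(d)//B3LYP-D3(BJ)/def2-SVP, in electronic energy in the gas phase, raises the barrier, counted from the minimum at the reactant end of the path, by 2.8 kcal/mol.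

The second of the pair assigns the step a barrier in electronic energy above the minimum at the reactant end of the path at M06-2X/def2-TZVP//B3LYP-D3(BJ)/def2-SVP in the gas phase that comes to 12.1 kcal/mol. Its two minima come with a -21.4 kcal/mol reaction energy in electronic energy between the minima at the two ends of the path at M06-2X/def2-TZVP//B3LYP-D3(BJ)/def2-SVP in the gas phase. In this case going from B3LYP-D3(BJ)/def2-SVP to M06-2X/def2-TZVP//B3LYP-D3(BJ)/def2-SVP, in electronic energy in the gas phase, raises the barrier, counted from the minimum at the reactant end of the path, by 4.8 kcal/mol.

One level remains, and on the same structures it assigns the step a barrier in electronic energy above the minimum at the reactant end of the path at ωB97M-V/def2-TZVP//B3LYP-D3(BJ)/def2-SVP in the gas phase that comes to 11.5 kcal/mol. From reactant to product it gives a -23.9 kcal/mol reaction energy in electronic energy between the minima at the two ends of the path at ωB97M-V/def2-TZVP//B3LYP-D3(BJ)/def2-SVP in the gas phase. The last shift completes the answer: going from B3LYP-D3(BJ)/def2-SVP to ωB97M-V/def2-TZVP//B3LYP-D3(BJ)/def2-SVP, in electronic energy in the gas phase, raises the barrier, counted from the minimum at the reactant end of the path, by 4.2 kcal/mol.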